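`O=[C:7]=[CH:8]/[CH:3]=[C:5](/c1ccc(Br)cc1)[CH:6]=[CH2:9]`

C7-C9 is the one bond that has to be made in `O=[C:7]=[CH:8]/[CH:3]=[C:5](/c1ccc(Br)cc1)[CH:6]=[CH2:9]>>O=[C:7]1[CH2:9][CH:6]=[C:5](c2ccc(Br)cc2)[CH:3]=[CH:8]1`, and no bond has to be broken outright. C7-C8 drops to a single bond, C3-C5 drops to a single bond, and C6-C9 drops to a single bond. C8-C3 rises to a double bond, and C5-C6 rises to a double bond. C7 keeps its oxygen, and the terminal carbon C9 becomes joined to it, so a six-membered ring closes through C7, C8, C3, C5, C6 and C9. The bromophenyl group stays on C5. As drawn, from left to right, this step is a six-electron ring closure of a dienylketene to a cyclohexa-2,4-dienone.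

At which level was the saddle point of this step found? The saddle point and the minima on both sides were optimised at B3LYP-D3(BJ)/def2-SVP in gas phase. Energies are given in electronic energy at B3LYP-D3(BJ)/def2-SVP in the gas phase, unless something else is named, and a barrier is counted from the minimum at the reactant end of the path.

How high is the saddle point at the geometry's own level? The calculation finds a barrier of 6.8 kcal/mol in electronic energy above the minimum at the reactant end of the path at B3LYP-D3(BJ)/def2-SVP in the gas phase.

What do the other levels give for this saddle point, and how far does each stand from that figure? The barriers come first. The next level keeps the functional and changes the basis set. As a single point, it yields a barrier of 6.5 kcal/mol in electronic energy above the minimum at the reactant end of the path at B3LYP-D3(BJ)/6-31G(d)//B3LYP-D3(BJ)/def2-SVP in the gas phase. Then comes another functional, on the basis set of the geometry's own level. Its single point yields a barrier of 9.9 kcal/mol in electronic energy above the minimum at the reactant end of the path at ωB97X-D/def2-SVP//B3LYP-D3(BJ)/def2-SVP in the gas phase.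

What happens to the energy between the two minima, from the open chain to the ring? At the geometry's own level, the step has a reaction energy in electronic energy between the minima at the two ends of the path at B3LYP-D3(BJ)/def2-SVP in the gas phase that comes to -28.2 kcal/mol. With the other basis set, the step has a reaction energy in electronic energy between the minima at the two ends of the path at B3LYP-D3(BJ)/6-31G(d)//B3LYP-D3(BJ)/def2-SVP in the gas phase that comes to -29.2 kcal/mol. With the other functional, it has a reaction energy in electronic energy between the minima at the two ends of the path at ωB97X-D/def2-SVP//B3LYP-D3(BJ)/def2-SVP in the gas phase that comes to -31.3 kcal/mol.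

How large is each shift of the barrier? The basis set comes first. Set against B3LYP-D3(BJ)/def2-SVP, B3LYP-D3(BJ)/6-31G(d)//B3LYP-D3(BJ)/def2-SVP moves the barrier, counted from the minimum at the reactant end of the path, by 0.3 kcal/mol, which counts as about the same, both in electronic energy in the gas phase. The other functional is next. Set against B3LYP-D3(BJ)/def2-SVP, ωB97X-D/def2-SVP//B3LYP-D3(BJ)/def2-SVP raises the barrier, counted from the minimum at the reactant end of the path, by 3.0 kcal/mol, both in electronic energy in the gas phase.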